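The bonds to make and break can be read straight off the labels in `COC(=O)C[C@H:1](C)[C:5](=O)[CH:4]=[N+:2]=[N-:7]>>COC(=O)C[C@H:1](C)[CH:4]=[C:5]=O.[N:2]#[N:7]`. C1-C4 forms. C1-C5 breaks. C4-N2 breaks. That is one new bond and two lost ones, and they all lie along one short stretch of the chain: C1, the ketone carbon C5 and the diazo carbon C4.

Take the left side atom by atom. C1 carries a hydrogen, a methyl group and a methylene that leads on to the methyl ester, and its fourth bond goes to C5. C5 carries the ketone oxygen and is also joined to C4. C4 has one hydrogen and is bonded to N2, and N2 is bonded to the end nitrogen N7. N2 has the formal plus charge and N7 the formal minus charge.

Now the right side. C1 has the same three groups, and its fourth bond now goes to C4. The stereocentre at C1 is drawn with its groups in the same arrangement on both sides, with C4 standing where C5 stood. C5-C4 rises to a double bond. C5 keeps its oxygen, so it ends with two double bonds, one to C4 and one to oxygen: that is the ketene. N2 and N7 leave as dinitrogen, with N2-N7 drawn double on the left and triple on the right, and no atom on the right has a formal charge.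

This is a Wolff rearrangement: one diazoketone goes in, and a ketene and dinitrogen come out. The reaction as drawn has no second partner, and the ester group at the far end of the chain keeps all its bonds. All five bond changes belong to the same step. What does that step cost?

Each number in a solvent rests on single points at the gas-phase geometries, in electronic energy at B3LYP-D3(BJ)/def2-SVP, and is set against the gas phase; the barrier is counted from the minimum at the reactant end of the path; up to 0.5 kcal/mol counts as about the same. The calculation gives a barrier of 44.4 kcal/mol in the gas phase. In acetonitrile the conductor-like model lowers the barrier by 1.9 kcal/mol and SMD lowers it by 1.5 kcal/mol. In toluene the conductor-like model lowers the barrier by 1.0 kcal/mol and SMD lowers it by 0.1 kcal/mol: the second counts as about the same as in the gas phase. Acetonitrile leaves the barrier 0.9 kcal/mol below where toluene leaves it, both in the conductor-like model. By charge is meant the IAO charge. The labelled atoms are the stereocentre carbon C1, the ketone carbon C5, the diazo carbon C4 and the two nitrogens N2 and N7: C1-C4 forms, C1-C5 breaks, C4-N2 breaks, C5-C4 rises to a double bond and N2-N7 ends as a triple bond. The labelled atoms bear 0.38 e less charge, whatever its sign, at the transition state than at the reactant end of the path. Of every 100 steps computed alike whose labelled atoms bear over 0.10 e less charge, signs aside, at the transition state, acetonitrile in the conductor-like model lowers the barrier in 31, leaves it about the same in 36 and raises it in 33: this step is one of the 31 with the lower barrier; in SMD acetonitrile lowers this step's barrier. On the same geometries the more reliable ωB97M-V/def2-TZVP gives this step a gas-phase barrier of 35.5 kcal/mol.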